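The forecaster's first thought on these structures would be a shift: it pictured the cyano group going from one nitrogen to the other while an isocyanate comes off. I want to retell that reasoning briefly. But I read the drawing myself before anything else.

The reactant is `C[N:6]([C:2]#N)[C:4](=O)[N:1](C)C`. C4 is the carbonyl carbon. It is bonded to N1 and to N6. N1 bears two methyl groups. N6 bears one methyl group and the cyano carbon C2. The products are `C[N:6]=[C:4]=O` and `C[N:1](C)[C:2]#N`. So I can list the changes. N1-C2 forms. N6-C2 breaks. N1-C4 breaks. The reacting atoms N1, C4, N6 and C2 form a ring of four atoms at the transition state. That is all the drawing tells me.

Now the forecast. The forecaster reasoned that the reactant draws stability from both nitrogens leaning on the carbonyl group. It thought that breaking N1-C4 would give up the donation from the dimethylamino nitrogen. It reasoned that a ring of four would allow only poor overlap, so the barrier should be large. Against that, the forecaster argued that the linear cyano carbon could bridge two nitrogens without great cost. It thought the nitrile would help spread charge, and that this would keep the barrier under that of a plain homolysis. The forecaster judged both products to be well stabilised, so it expected a transition state in the middle of the change. All three changing bonds should then be partial there. On lengths, the forecaster expected N1-C4 to be strongly stretched. It expected N6-C2 to be stretched somewhat less, since it pictured the cyano carbon as a tight bridge.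

That is the forecast. I commit to it as it stands and turn to the calculation.

The energies are electronic energies at B3LYP-D3/TZVP in the gas phase, each side as the set optimised it, each molecule on its own: the energies and the saddle point come from the RGD1 data set, which assigned the saddle point to this reaction with a trained classifier and reports no path followed from it at a DFT level. Ours are the bond orders (Wiberg, IAO basis) and the IAO charges, at B3LYP-D3(BJ)/def2-SVP on the set's geometries.

I take the geometry of the four-atom ring before any energy. I ask about the cyano carbon and the nitrogen it is bonded to in the reactant. The saddle point has N6-C2 at 1.85 Å at the transition state. On that distance, the forecast of 1.85 Å for N6-C2 was exactly right, which counts as a hit.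

Next the bond from the carbonyl carbon to the dimethylamino nitrogen. The optimised structure shows N1-C4 at 1.62 Å. For this one, the forecast of 1.95 Å for N1-C4 was 0.33 Å too long. I set the two breaking bonds side by side: N6-C2 at the transition state, 1.85 Å, is longer than N1-C4, 1.62 Å. The new bond completes the ring, and I find N1-C2 at 1.47 Å at the transition state.

Lengths are one measure. Bond orders are the other. Here the bond order of N6-C2 at the transition state, 0.42, is smaller than that of N1-C4, 0.67. The bond that closes appears as N1-C2 with a bond order of 0.87 at the transition state. One edge of the ring remains, and it appears as N6-C4 with a bond order of 1.46.

How far has each bond come? I take them one at a time. N1-C2 has made 72% of its change in bond order. N6-C2 has made 64% of its change in bond order. N1-C4 has made 44% of its change in bond order. Two comparisons can be stated. N1-C2 is further along than N1-C4 at the transition state, and at the transition state, N6-C2 is further along than N1-C4. As an average, the three forming and breaking bonds have made 60% of their change in bond order on average at the transition state. How evenly the changes are shared is expressed by a synchronicity of 0.87 at the transition state. Where does that put the saddle point between the two sides? The blind forecast that the transition state would be central holds: the transition state is central.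

Only the energies remain. I begin with the balance between the two sides, which is a 15.3 kcal/mol reaction energy. For the back reaction the data set has a reverse barrier of 33.0 kcal/mol above the separate products. In the forward direction the climb comes out as a barrier of 48.3 kcal/mol above the reactant. Against this number, the blind forecast of 45.0 kcal/mol for the barrier was 3.3 kcal/mol too low.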